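`C=C1C[N:8]=[N:7]1.[OH2:2]`

Four atoms make up the ring at the saddle point in which every bond of this step changes: N8, N7, H2 and O2. The starting materials are `C=C1CN=N1`, a four-membered ring with a nitrogen-nitrogen double bond and a methylene group outside the ring, and water, `O`. The product is `C=C1CN(O)N1`. Reading the labelled reaction `C=C1C[N:8]=[N:7]1.[OH2:2]>>C=C1C[N:8]([OH:2])[NH:7]1` bond by bond gives the plan. Water gives up a hydrogen: O2-H2 breaks. That hydrogen goes to the nitrogen next to the carbon that bears the methylene group, and N7-H2 forms. The hydroxyl group that remains goes to the other nitrogen, the one next to the saturated ring carbon, and N8-O2 forms. N8-N7 drops to a single bond. Water adds across the double bond, and the small carbon-nitrogen ring stays closed throughout.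

As somebody who makes compounds, I read a barrier as a number tied to the method behind it. How high is the climb for this addition? How does the answer depend on the level chosen for the energy? A word on conventions comes before any number: energies are given in electronic energy at B3LYP-D3(BJ)/def2-SVP in the gas phase, unless something else is named, and a barrier is counted from the separated molecules. The geometry's own level yields a barrier of 50.0 kcal/mol in electronic energy above the separated molecules at B3LYP-D3(BJ)/def2-SVP in the gas phase.

What does the same method give once its dispersion term is left out? On the same geometries the calculation returns a barrier of 52.4 kcal/mol in electronic energy above the separated molecules at B3LYP/def2-SVP//B3LYP-D3(BJ)/def2-SVP in the gas phase. On the role of that term, at B3LYP-D3(BJ)/def2-SVP, in electronic energy, the D3(BJ) dispersion term lowers the barrier, counted from the separated molecules, by 2.4 kcal/mol.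

Next come the two levels with another functional and another basis set. One of them delivers a barrier of 64.1 kcal/mol in electronic energy above the separated molecules at M06-2X/def2-TZVP//B3LYP-D3(BJ)/def2-SVP in the gas phase. Against the geometry's own level, in electronic energy in the gas phase, the change from B3LYP-D3(BJ)/def2-SVP to M06-2X/def2-TZVP//B3LYP-D3(BJ)/def2-SVP raises the barrier, counted from the separated molecules, by 14.1 kcal/mol. The remaining level comes out with a barrier of 60.9 kcal/mol in electronic energy above the separated molecules at ωB97M-V/def2-TZVP//B3LYP-D3(BJ)/def2-SVP in the gas phase. For this comparison, in electronic energy in the gas phase, the change from B3LYP-D3(BJ)/def2-SVP to ωB97M-V/def2-TZVP//B3LYP-D3(BJ)/def2-SVP raises the barrier, counted from the separated molecules, by 11.0 kcal/mol.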